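The forecaster had the structures, the bonds that change, the level and the medium in front of it; it had no number of the calculation. The step as drawn is `COC(=O)CC[CH:4]=[O+:5][BH3-:6]>>COC(=O)CC[CH2:4][O:5][BH2:6]`.

What can be read off that drawing? On the left, boron B6 is bound to the carbonyl oxygen O5 and carries three hydrogens, one of them H6. O5 is joined to C4 by a double bond, with a formal positive charge on O5 and a formal negative charge on B6. C4 heads a chain of two methylene groups that ends in the methyl ester group. On the right, the former H6 is bonded to C4 and B6 keeps two hydrogens. The bond H6-C4 forms, B6-H6 breaks, and C4-O5 drops to a single bond.

As drawn, from left to right, this step is a hydride shift from boron to carbon in the Lewis adduct of a borane and a carbonyl compound.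

What could be foreseen from the structures alone? The forecaster reasoned that boron on O5 would make C4 strongly electrophilic. It thought that H6 on B6 was within reach of C4. The forecaster judged the shift to be strongly downhill, trading a polar double bond and a hydridic bond to boron for a strong bond from carbon to hydrogen and a very strong bond from boron to oxygen. With the atoms pre-organised and the driving force large, one would expect a low barrier and an early transition state. The forecaster thought the geometry of the shift would keep that barrier from vanishing.

The same reasoning should also fix the two distances at the saddle point. The forecaster expected B6-H6 to be only moderately stretched from its normal length. It expected H6-C4 to be still clearly longer than the final bond, yet short enough for real bonding to have begun.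

How high is the climb in the calculation? Energies are given in electronic energy at ωB97X-D/def2-TZVP//B3LYP-D3(BJ)/def2-SVP in the gas phase, unless something else is named, and a barrier is counted from the minimum at the reactant end of the path. The step as a whole comes to a reaction energy of -36.6 kcal/mol in electronic energy between the minima at the two ends of the path at ωB97X-D/def2-TZVP//B3LYP-D3(BJ)/def2-SVP in the gas phase. The path has a single stage. On the geometries optimised at B3LYP-D3(BJ)/def2-SVP, the saddle point's and those of the minima on both sides, the barrier in electronic energy above the minimum at the reactant end of the path in the gas phase comes to 17.0 kcal/mol at B3LYP-D3(BJ)/def2-SVP, 14.9 kcal/mol at M06-2X/6-311+G(d,p), 14.3 kcal/mol at PBE0-D3(BJ)/def2-TZVP, 16.5 kcal/mol at ωB97X-D/def2-SVP and 15.0 kcal/mol at ωB97X-D/def2-TZVP. The blind forecast of 7.0 kcal/mol for the barrier in electronic energy above the minimum at the reactant end of the path at ωB97X-D/def2-TZVP//B3LYP-D3(BJ)/def2-SVP in the gas phase lies 8.0 kcal/mol under the calculated value.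

Where does the moving hydrogen stand at the saddle point? Start with the bond that breaks. The reactant has a B6-H6 distance of 1.23 Å at the reactant end of the path, and the saddle point has a B6-H6 distance of 1.24 Å at the transition state. The forecast of 1.35 Å for B6-H6 is 0.11 Å longer than the calculated value.

The bond that forms comes next. The optimised product has an H6-C4 distance of 1.11 Å at the product end of the path. At the saddle point the same pair of atoms stands with an H6-C4 distance of 2.06 Å at the transition state. As to this second distance, the forecast of 1.45 Å for H6-C4 is 0.61 Å shorter than the calculated value.

How does the charge stand on the reacting atoms? Charges are IAO charges and bond orders are Wiberg bond orders in the IAO basis, at B3LYP-D3(BJ)/def2-SVP. Three atoms can be followed from the reactant end of the path to the saddle point. For boron the calculation shows -0.26 e on B6 at the reactant end of the path, then -0.19 e on B6 at the transition state. The moving hydrogen has -0.06 e on H6 at the reactant end of the path, then -0.02 e on H6 at the transition state. The carbon that receives it has 0.30 e on C4 at the reactant end of the path, then 0.32 e on C4 at the transition state.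

How far have the bonds come at the saddle point? For the bonds that form and break, the optimised structure has a bond order of 0.07 for H6-C4 and a bond order of 0.86 for B6-H6. Beside them stand a bond order of 1.52 for C4-O5 and a bond order of 0.56 for B6-O5. H6-C4 has covered 7% of the way to its product bond order, and B6-H6 has covered 12% of the way to its product bond order. The two forming and breaking bonds have made 10% of their change in bond order on average. The calculation also assigns a synchronicity of 0.74 at the transition state. On where the saddle point lies along the path, the blind forecast that the transition state would be early holds: the transition state is early.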